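`Clc1ccc(/[CH:1]=[S+:9]/[O-:2])cc1.CC[C:7]#[CH:3]`

Take the ring of five atoms in which the bonds change, C1, S9, O2, C7 and C3, and read it off the reaction as drawn: `Clc1ccc(/[CH:1]=[S+:9]/[O-:2])cc1.CC[C:7]#[CH:3]>>CC[C:7]1=[CH:3][C@@H:1](c2ccc(Cl)cc2)[S:9][O:2]1`. The step drawn here, read from left to right, is a 1,3-dipolar cycloaddition of a sulfine (a thiocarbonyl oxide) to an alkyne.

Go round that ring with me, and do the bookkeeping yourself as we go. On the left, C1 carries a hydrogen and the chlorophenyl group, and it is double-bonded to S9. S9 is drawn with a plus sign and is singly bonded to O2, which is drawn with a minus sign. The partner is a terminal alkyne: C3 carries the hydrogen, C7 carries the ethyl group, and a triple bond joins the two.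

Now look at the right-hand side. Two bonds form, C1-C3 and O2-C7. The first of these ties the carbon bearing the chlorophenyl group to the terminal alkyne carbon; the second ties the oxygen to the carbon bearing the ethyl group. C1-S9 drops to a single bond. C3-C7 is drawn as a double bond in the product, and C3 keeps its hydrogen. In the product, C1 is a stereocentre with four different neighbours: a hydrogen, the chlorophenyl group, S9 and C3. You will also see that S9 has two single bonds, to C1 and O2, and that no atom carries a sign any more.

Now you can follow the path from the reactant end. What follows is electronic energy at B3LYP-D3(BJ)/def2-SVP in the gas phase wherever nothing else is named, with each barrier counted from the complex of the two partners. Bond orders are Wiberg bond orders in the IAO basis. Keep your eye on the pairs C1, C3 and O2, C7. In the calculation, 3% into the stretch of the path in which the bonds change, the electronic energy at B3LYP-D3(BJ)/def2-SVP in the gas phase stands at 9.2 kcal/mol above the complex of the two partners; C1-C3 is 2.57 Å long (bond order 0.07), O2-C7 is 2.56 Å long (0.06).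

Where does the transition state lie? The transition state lies at 37% of the stretch of the path in which the bonds change. Judged by how far the bond changes have come, the transition state is early.

How high is it? The calculation gives a 16.6 kcal/mol barrier in electronic energy above the complex of the two partners at B3LYP-D3(BJ)/def2-SVP in the gas phase. Beside it stands a 22.6 kcal/mol barrier in electronic energy above the complex of the two partners at ωB97M-V/def2-TZVP//B3LYP-D3(BJ)/def2-SVP in the gas phase. The path runs in one stage.

And what do C1-C3 and O2-C7 look like beyond the transition state? 73% into the stretch of the path in which the bonds change, the electronic energy at B3LYP-D3(BJ)/def2-SVP in the gas phase stands at 9.9 kcal/mol below the complex of the two partners; C1-C3 is 1.71 Å long (bond order 0.88), O2-C7 is 1.81 Å long (0.73).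

At 73% of that stretch the path is not yet at its end: the energy there lies 45.8 kcal/mol above the minimum at the product end of the path. The calculation gives a -55.7 kcal/mol reaction energy in electronic energy between the minima at the two ends of the path at B3LYP-D3(BJ)/def2-SVP in the gas phase. A basis as small as def2-SVP describes oxidised sulfur poorly. This step's reaction energy is better taken from ωB97M-V/def2-TZVP, which on the same geometries gives -49.2 kcal/mol.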